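Which bonds have to be made and which broken in `c1(c([c:1]cc(n1)Cl)N(C[CH:5]=[CH2:7])C(=O)c1ncccc1)Cl>>c1c(Cl)nc(Cl)c2[c:1]1[C@@H:5](CN2C(=O)c1ccccn1)[CH2:7]`? One bond forms, C5-C1. None breaks as drawn, and C7-C5 becomes single.

Now look at what sits on those atoms. C1 is a carbon of a pyridine ring with two chlorine atoms, and as drawn it carries the unpaired electron. One of its ring neighbours holds the amide nitrogen, and that nitrogen also holds the methylene joined to C5. C5 bears one hydrogen, and C7 is the terminal methylene. In the product, C7 carries the unpaired electron and C5 is a stereocentre in the new ring. In kind, the step is a five-membered ring closure by an aryl radical on an allyl group.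

So what do you need to know? How close do C1 and C5 come at the saddle point, and how far has C7-C5 stretched there? For the double bond you have C7-C5 measuring 1.32 Å at the reactant end. Beside it, the calculation sets C5-C1 at 2.28 Å at the transition state and C7-C5 at 1.35 Å in the transition structure. The new ring bond and the single bond appear as C5-C1 at 1.52 Å at the product end of the path and C7-C5 at 1.48 Å at the end of the path.

What is the barrier, then? For the energies, gas-phase free energy (298 K and 1 atm, low modes after Grimme) is meant, counted from the minimum at the start of the path. A neural network potential named OrbMol v2 provided both geometries and energies. This closure has a 4.0 kcal/mol barrier. And where does the step end? The closure comes with a -31.4 kcal/mol reaction energy from the first minimum to the last. A single starting conformer lies behind the barrier. The potential imitates ωB97M-V in def2-TZVPD.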